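`C[C@@H:5]1[C:6](=O)[NH:7][C@H:3]1C`

Two ring bonds have to go: C3-C5 breaks and N7-C6 breaks. The reactant `C[C@@H:5]1[C:6](=O)[NH:7][C@H:3]1C` is a ring of four atoms as drawn, made up of C3, C5, C6 and N7, with a carbonyl oxygen on C6, a hydrogen on N7 and one methyl group each on C3 and C5. The two bonds that are cut lie opposite each other in this ring, so the molecule falls into two pieces. C3 stays joined to N7, and C3-N7 rises to a double bond in the imine `[H]/[N:7]=[CH:3]\C`. C5 stays joined to C6, and C5-C6 rises to a double bond in the second fragment `C[CH:5]=[C:6]=O`, where C6 carries two double bonds, one to C5 and one to oxygen. The whole change reads `C[C@@H:5]1[C:6](=O)[NH:7][C@H:3]1C>>[H]/[N:7]=[CH:3]\C.C[CH:5]=[C:6]=O`. At the saddle point the reacting atoms form a ring of four atoms.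

The saddle point and the minima on both sides of it were optimised at B3LYP-D3(BJ)/def2-SVP; each of the other levels enters as a single point on these structures. How high is the barrier at the level of the geometries? What does each of the other three levels make of it? How far does each of them stand from the level of the geometries?

An energy needs a convention, and for this text barriers are counted from the minimum at the reactant end of the path; unless something else is named they are given in electronic energy, in the gas phase, at B3LYP-D3(BJ)/def2-SVP. For the cleavage of the ring the calculation finds a barrier in electronic energy above the minimum at the reactant end of the path at B3LYP-D3(BJ)/def2-SVP in the gas phase that comes to 63.3 kcal/mol. With the same functional and basis set but with the dispersion term left out, the result is a barrier in electronic energy above the minimum at the reactant end of the path at B3LYP/def2-SVP//B3LYP-D3(BJ)/def2-SVP in the gas phase that comes to 64.0 kcal/mol. The next level yields a barrier in electronic energy above the minimum at the reactant end of the path at M06-2X/def2-TZVP//B3LYP-D3(BJ)/def2-SVP in the gas phase that comes to 65.3 kcal/mol. The remaining level returns a barrier in electronic energy above the minimum at the reactant end of the path at ωB97M-V/def2-TZVP//B3LYP-D3(BJ)/def2-SVP in the gas phase that comes to 67.4 kcal/mol.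

The reaction energies are taken in the same order of levels. At the level of the geometries the two fragments lie at a reaction energy in electronic energy between the minima at the two ends of the path at B3LYP-D3(BJ)/def2-SVP in the gas phase that comes to 35.6 kcal/mol. Next comes a reaction energy in electronic energy between the minima at the two ends of the path at B3LYP/def2-SVP//B3LYP-D3(BJ)/def2-SVP in the gas phase that comes to 33.8 kcal/mol. The third entry is a reaction energy in electronic energy between the minima at the two ends of the path at M06-2X/def2-TZVP//B3LYP-D3(BJ)/def2-SVP in the gas phase that comes to 34.2 kcal/mol. The series closes with a reaction energy in electronic energy between the minima at the two ends of the path at ωB97M-V/def2-TZVP//B3LYP-D3(BJ)/def2-SVP in the gas phase that comes to 35.4 kcal/mol.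

There remain the shifts of the barrier against the level of the geometries. In electronic energy in the gas phase, the change from B3LYP-D3(BJ)/def2-SVP to B3LYP/def2-SVP//B3LYP-D3(BJ)/def2-SVP moves the barrier, counted from the minimum at the reactant end of the path, by 0.7 kcal/mol, which counts as about the same. In electronic energy in the gas phase, the change from B3LYP-D3(BJ)/def2-SVP to M06-2X/def2-TZVP//B3LYP-D3(BJ)/def2-SVP raises the barrier, counted from the minimum at the reactant end of the path, by 2.0 kcal/mol. In electronic energy in the gas phase, the change from B3LYP-D3(BJ)/def2-SVP to ωB97M-V/def2-TZVP//B3LYP-D3(BJ)/def2-SVP raises the barrier, counted from the minimum at the reactant end of the path, by 4.1 kcal/mol.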